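The bonds to watch are in this drawing: `CC(=O)O[C:9]1=[CH:2]CCC[C@@H:1]1[N:5]=[N+:3]=[N-:7]>>CC(=O)O[C:9]1=[CH:1]CCC[C@H:2]1[N:7]=[N+:3]=[N-:5]`. N7-C2 forms and N5-C1 breaks. What else has to change? C9-C2 drops to a single bond and C1-C9 rises to a double bond. Now walk along the three nitrogens: the azide group is held through N5 on C1 on the left of the arrow, and through N7 on C2 on the right. The carbon ring has six members on both sides of the arrow. The acetate ester group sits on C9 on both sides as well.

As drawn, from left to right, this step is a [3,3]-sigmatropic shift of an allylic azide (Winstein rearrangement). The two sides of this step are mirror images of one molecule, which a drawing without stereo marks does not show: the step is degenerate.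

So you have one saddle point to talk about, and today's subject is what you call its barrier. How high is it? From which starting point do you count? And what becomes of the number when you change the level while the geometries stay as they are?

Let us fix the convention. The level is ωB97M-V/def2-TZVP//B3LYP-D3(BJ)/def2-SVP in the gas phase and the energies are given in electronic energy, unless something else is named; a barrier is counted from the reactant at its lowest located minimum. For this saddle point, the calculation finds a 28.5 kcal/mol barrier in electronic energy above the reactant at its lowest located minimum at ωB97M-V/def2-TZVP//B3LYP-D3(BJ)/def2-SVP in the gas phase.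

Now the starting point. Where else can you stand when you count? The path has a minimum at its reactant end, and that is a starting point of its own. From there, you get a 27.0 kcal/mol barrier in electronic energy above the minimum at the reactant end of the path at ωB97M-V/def2-TZVP//B3LYP-D3(BJ)/def2-SVP in the gas phase.

Next, leave every geometry alone and change only the way the energy is evaluated. Here are all five levels side by side: the barrier in electronic energy above the reactant at its lowest located minimum in the gas phase, always with the saddle point and the minima on both sides as optimised at B3LYP-D3(BJ)/def2-SVP, comes to 26.4 kcal/mol at B3LYP-D3(BJ)/def2-SVP, 23.5 kcal/mol at B3LYP-D3(BJ)/def2-TZVP, 29.5 kcal/mol at PBE0-D3(BJ)/def2-SVP, 26.8 kcal/mol at PBE0-D3(BJ)/def2-TZVP and 28.5 kcal/mol at ωB97M-V/def2-TZVP.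

How does each move look from the level that produced the geometries? Take one direction at a time. On the basis-set side, going from B3LYP-D3(BJ)/def2-SVP to B3LYP-D3(BJ)/def2-TZVP//B3LYP-D3(BJ)/def2-SVP, in electronic energy in the gas phase, lowers the barrier, counted from the reactant at its lowest located minimum, by 2.9 kcal/mol. On the functional side, going from B3LYP-D3(BJ)/def2-SVP to PBE0-D3(BJ)/def2-SVP//B3LYP-D3(BJ)/def2-SVP, in electronic energy in the gas phase, raises the barrier, counted from the reactant at its lowest located minimum, by 3.1 kcal/mol. With both changed, going from B3LYP-D3(BJ)/def2-SVP to PBE0-D3(BJ)/def2-TZVP//B3LYP-D3(BJ)/def2-SVP, in electronic energy in the gas phase, moves the barrier, counted from the reactant at its lowest located minimum, by 0.4 kcal/mol, which counts as about the same.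

Finally, where does the step lead you? The step has a reaction energy in electronic energy between the minima at the two ends of the path at B3LYP-D3(BJ)/def2-SVP in the gas phase that comes to 0.7 kcal/mol. It also has a reaction energy in electronic energy between the minima at the two ends of the path at ωB97M-V/def2-TZVP//B3LYP-D3(BJ)/def2-SVP in the gas phase that comes to -1.0 kcal/mol.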